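Take the groups first, ring by ring. In `[cH:8]1c(cc[c:2]([c:4]1-[c:6]1[nH:5]c(c[c:1]1C(=[O:3])N)-c1ccnc(n1)N)Cl)C(F)(F)F`, compound P, a five-membered ring holding N5 meets a benzene ring at C6-C4. Next to the axis of compound P, C2 bears a chlorine, C8 bears a hydrogen, C1 bears an acyl carbon and N5 bears a hydrogen. The acyl carbon belongs to an amide group, a pyrimidine ring with an amino group stands on the ring carbon bonded to N5, and a trifluoromethyl group stands on the ring carbon bonded to C8.

In `c1c[c:16]([O:9]C)[c:11]([cH:13]c1OC)-[c:12]1[c:14](C#N)/c(=N\[H])[nH]c(-c2ccc(Br)cc2)[cH:10]1`, compound Q, a benzene ring meets a six-membered ring holding one ring nitrogen at C11-C12. Around C11-C12 of compound Q, C16 bears a methoxy group, C13 bears a hydrogen, C14 bears a cyano group and C10 bears a hydrogen. That six-membered ring also carries an imine group and a bromophenyl group, and a second methoxy group stands on the carbon bonded to C13.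

In `[c:20]1([C:24]#N)c(cc[cH:21][c:22]1-[c:18]1[c:19](Cl)ccc[cH:17]1)NC(c1sc2c(n1)CCNC2)=O`, compound R, two benzene rings meet at C22-C18. Next to the axis of compound R, C20 bears a cyano group, C21 bears a hydrogen, C19 bears a chlorine and C17 bears a hydrogen. An amide group stands on the carbon bonded to C20 and leads to a five-membered ring holding sulfur and nitrogen, fused to a six-membered ring holding a further nitrogen.

The step, each time, is the passage of two linked aromatic rings through a common plane. How do the three barriers rank? A neural network potential named OrbMol v2 provided both energies and geometries. Each path runs from the starting form across the top of the barrier to the final form, and the atoms named next are those that meet along the two edges of each ring pair.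

In the flat form of compound P C1 lines up with C8, and N5 with C2. In the starting form the twist about C6-C4 of compound P is about 60°, at the top of the barrier 2°, in the final form about 50°. Where C1 of compound P passes C8, O3···H8 closes to 2.04 Å at the top of the barrier. In the flat form of compound Q C16 lines up with C10, and C13 with C14. The angle between the two ring planes of compound Q moves from about 55° through 0° at the top of the barrier to about 55°. On the edge where C16 of compound Q faces C10, the closest contact at the top of the barrier is O9···H10 at 1.93 Å. Going through the plane brings C20 of compound R past C17 and C21 past C19. The twist of one ring against the other of compound R goes from about 65° in the starting form to 0° at the top of the barrier and to about 65° in the final form. On the edge where C20 of compound R faces C17, the closest contact at the top of the barrier is C24···H17 at 2.01 Å.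

Gas-phase electronic energy is meant, counted from the starting form. The calculation finds a saddle point 4.7 kcal/mol above the start for compound P and a 9.7 kcal/mol barrier for compound Q. It then gives a barrier of 15.2 kcal/mol for compound R. One starting conformer of each molecule was followed. End minus start of compound P is 0.1 kcal/mol, too little to call one the lower. The potential aims to copy ωB97M-V/def2-TZVPD. The end minus the start of compound Q comes to 0.2 kcal/mol, and the two count as level. A single saddle point was located per molecule, and others may exist. End minus start of compound R is 0.0 kcal/mol, too little to call one the lower. These are different molecules, so a gap in barrier need not come from the axis alone. With those limits stated, the answer to the question can be given. The barriers rise in the order compound P, compound Q, compound R.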